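What does this open-chain molecule turn into, and which bonds are new once it has closed?

Start from the drawing, `C[C:9]#[N+:5][N-:6][C:7](C1OCCO1)=[O:2]>>C[c:9]1[n:5][n:6][c:7](C2OCCO2)[o:2]1`, where one molecule stands on each side. A methyl group sits on C9, at one end of the reacting chain. At the other end, the carbonyl carbon C7 bears a saturated ring, attached through the ring carbon that lies between two oxygen atoms. That substituent ring has five members. Neither chain nitrogen carries a hydrogen or a substituent, and O2 is the carbonyl oxygen on C7.

The step drawn here, read from left to right, is a ring closure of an N-acyl nitrile imine to a 1,3,4-oxadiazole.

Now take the two sides in turn. The reactant is an open chain running C9, N5, N6, C7, O2, with a triple bond C9-N5, a formal plus charge on N5 and a formal minus charge on N6. The product is a neutral molecule, and its new ring has five members: one carbon bearing the methyl group, two adjacent nitrogens, a second carbon and one oxygen.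

The new bond is C9-O2, which joins the two ends of the chain. It is the one bond drawn as forming, and no bonded pair of atoms comes apart. C7-O2 drops to a single bond. N6-C7 rises to a double bond. C9-N5, drawn triple on the left, is drawn double on the right. The formal charges on N5 and N6 are gone from the product.

A single level serves throughout, B3LYP-D3(BJ)/def2-SVP in the gas phase, for geometries and harmonic frequencies too; in this class one molecule becomes another; both reaction energies are taken between the reactant and the product, each at its lowest located minimum, the reactant side's energy being taken off the product side's; 298.15 K, every species an ideal gas at 1 atm. The electronic reaction energy of this step, -30.4 kcal/mol, becomes -26.9 kcal/mol in free energy: the correction amounts to +3.5 kcal/mol. Of this correction +0.8 kcal/mol is zero-point energy and thermal enthalpy and +2.7 kcal/mol the entropy term. Taking every class together, over 14,077 computed steps in which one molecule becomes another, none larger than 26 non-hydrogen atoms, the corrections centre on a median of 0.0 kcal/mol, with four in five between -1.7 kcal/mol and +2.8 kcal/mol; so a step of no known class is estimated by its electronic reaction energy unchanged, with 2.8 kcal/mol as the margin. +3.7 kcal/mol is the median correction of 134 counted steps of this one class; four in five of them lie from +3.3 kcal/mol to +4.4 kcal/mol; the step told here stands inside that range. The reaction energy in free energy of a further step of this class is estimated by its electronic reaction energy plus 3.7 kcal/mol, the margin being 0.7 kcal/mol, as far as that range reaches from the median; it is the correction's spread that the margin measures: how accurate the reaction energy is at this level is another matter. Here the rule by the count of molecules leaves -30.4 kcal/mol as it stands, and the calculation gives -26.9 kcal/mol: a gap of 3.5 kcal/mol, outside that rule's margin of 2.8 kcal/mol. With the class's median instead, -30.4 kcal/mol plus 3.7 kcal/mol makes -26.7 kcal/mol, 0.2 kcal/mol away from the computed -26.9 kcal/mol, inside the class's margin of 0.7 kcal/mol; on this step the class's rule is the closer of the two. This step's electronic reaction energy is better taken from ωB97M-V/def2-TZVP, which on the same geometries gives -39.0 kcal/mol.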